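The question: for the step drawn below, how high is the barrier, what does the reaction energy come to, and how far do these two numbers differ from one level of theory to another?

The groups on and next to the reacting atoms can be read off the reaction as drawn, `CC(=O)N(C)c1cc(C)[c:6]([N:2]=[N+:9]=[N-:5])[n:8]c1>>CC(=O)N(C)c1cc(C)[c:6]2[n:8](c1)[n:5][n:9][n:2]2`. C6 is a ring carbon of a six-membered ring and carries the azide group, whose chain runs from N2 through N9 to N5. N9 bears a formal positive charge and N5 a formal negative charge. The ring nitrogen N8 is bonded directly to C6. The other ring neighbour of C6 carries a methyl group. The other ring neighbour of N8 carries hydrogen, and the ring carbon beyond it holds an amide nitrogen with a methyl group and an acetyl group.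

As drawn, from left to right, this step is an azide-tetrazole ring closure.

The drawing has N8-N5 as the new bond, and it has no bond that breaks. The product as drawn carries a five-membered ring of four nitrogen atoms and one carbon atom, fused to the six-membered ring.

The saddle point and the minima on both sides were optimised at B3LYP-D3(BJ)/def2-SVP. Every other level here is a single point on those geometries: the atoms stay where that optimisation left them, and the energy is evaluated anew. Two questions are open. How high is the barrier to closing N8-N5, and where does the product lie relative to the reactant?

For the energies that come now, unless something else is named, barriers are counted from the reactant at its lowest located minimum and given in electronic energy, in the gas phase, at B3LYP-D3(BJ)/def2-SVP. The optimisation level itself yields a barrier of 21.7 kcal/mol above the reactant at its lowest located minimum, in electronic energy at B3LYP-D3(BJ)/def2-SVP in the gas phase. For the two ends of the step, the calculation has a reaction energy that comes to 1.4 kcal/mol between the reactant and the product, each at its lowest located minimum, in electronic energy at B3LYP-D3(BJ)/def2-SVP in the gas phase.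

What do the other levels give for the same structures? Take M06-2X/6-31G(d) to begin with. Its single point yields a barrier of 22.0 kcal/mol above the reactant at its lowest located minimum, in electronic energy at M06-2X/6-31G(d)//B3LYP-D3(BJ)/def2-SVP in the gas phase. The two ends of the step come out with a reaction energy that comes to -4.8 kcal/mol between the reactant and the product, each at its lowest located minimum, in electronic energy at M06-2X/6-31G(d)//B3LYP-D3(BJ)/def2-SVP in the gas phase. How far apart do the two barriers stand? Here, in electronic energy in the gas phase, the change from B3LYP-D3(BJ)/def2-SVP to M06-2X/6-31G(d)//B3LYP-D3(BJ)/def2-SVP moves the barrier, counted from the reactant at its lowest located minimum, by 0.3 kcal/mol: the two values count as about the same.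

The next level, M06-2X/6-311+G(d,p), has the same functional and another basis set. The barrier there is a barrier of 23.6 kcal/mol above the reactant at its lowest located minimum, in electronic energy at M06-2X/6-311+G(d,p)//B3LYP-D3(BJ)/def2-SVP in the gas phase. The two ends of the step now show a reaction energy that comes to -2.4 kcal/mol between the reactant and the product, each at its lowest located minimum, in electronic energy at M06-2X/6-311+G(d,p)//B3LYP-D3(BJ)/def2-SVP in the gas phase. What is the shift this time? For this pair, in electronic energy in the gas phase, the change from B3LYP-D3(BJ)/def2-SVP to M06-2X/6-311+G(d,p)//B3LYP-D3(BJ)/def2-SVP raises the barrier, counted from the reactant at its lowest located minimum, by 1.9 kcal/mol.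

One level remains, with a functional and a basis set of its own: ωB97X-D/def2-TZVP. Its single point yields a barrier of 23.5 kcal/mol above the reactant at its lowest located minimum, in electronic energy at ωB97X-D/def2-TZVP//B3LYP-D3(BJ)/def2-SVP in the gas phase. For the two ends of the step it has a reaction energy that comes to -3.2 kcal/mol between the reactant and the product, each at its lowest located minimum, in electronic energy at ωB97X-D/def2-TZVP//B3LYP-D3(BJ)/def2-SVP in the gas phase. The shift for this last level completes the answer: in electronic energy in the gas phase, the change from B3LYP-D3(BJ)/def2-SVP to ωB97X-D/def2-TZVP//B3LYP-D3(BJ)/def2-SVP raises the barrier, counted from the reactant at its lowest located minimum, by 1.8 kcal/mol.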